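The bonds I have to make in `CC(=O)[C:5]#[N+:2][O-:4].O=C1C=CC(=O)N1C[CH:3]=[CH2:7]>>CC(=O)[C:5]1=[N:2][O:4][CH2:7][C@@H:3]1CN1C(=O)C=CC1=O` are C5-C3 and O4-C7, and as drawn nothing breaks outright. C3-C7 drops to a single bond, and C5-N2 goes from a triple bond on the left to a double bond on the right. C5 carries the acetyl group and O4 sits on N2. C3 is the alkene carbon with the methylene link to the imide nitrogen, and C7 is the bare methylene end. The other carbon-carbon double bond, inside the imide ring, is still there in the product as drawn.

The step drawn here, read from left to right, is a 1,3-dipolar cycloaddition of a nitrile oxide to an alkene.

At the saddle point the reacting atoms form a ring of five atoms. The saddle point and the minima on both sides were optimised at B3LYP-D3(BJ)/def2-SVP, and every other level here is a single point on those geometries. As someone deciding whether to trust a barrier from a paper, I want two things. What does each level give for the climb, and what gap separates each from the geometry's own level?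

The setting, unless another is named: electronic energy, B3LYP-D3(BJ)/def2-SVP, the gas phase, with a barrier measured from the separated molecules.

The climb to the saddle point comes out as a barrier of 2.8 kcal/mol in electronic energy above the separated molecules at B3LYP-D3(BJ)/def2-SVP in the gas phase. For the whole step, the calculation has a -52.3 kcal/mol reaction energy in electronic energy between the separate, relaxed molecules of the two sides at B3LYP-D3(BJ)/def2-SVP in the gas phase.

What is the dispersion term worth in that barrier? At B3LYP-D3(BJ)/def2-SVP, in electronic energy, the D3(BJ) dispersion term lowers the barrier, counted from the separated molecules, by 9.7 kcal/mol.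

The next single point keeps the basis set and leaves out the dispersion term. It gives a barrier of 12.5 kcal/mol in electronic energy above the separated molecules at B3LYP/def2-SVP//B3LYP-D3(BJ)/def2-SVP in the gas phase. The step as a whole stands at a -42.9 kcal/mol reaction energy in electronic energy between the separate, relaxed molecules of the two sides at B3LYP/def2-SVP//B3LYP-D3(BJ)/def2-SVP in the gas phase.

Now keep the same functional and swap the basis set. That single point gives a barrier of 11.0 kcal/mol in electronic energy above the separated molecules at B3LYP/6-31G(d)//B3LYP-D3(BJ)/def2-SVP in the gas phase. Its figure for the whole step is a -46.7 kcal/mol reaction energy in electronic energy between the separate, relaxed molecules of the two sides at B3LYP/6-31G(d)//B3LYP-D3(BJ)/def2-SVP in the gas phase. Set against the starting level, with B3LYP-D3(BJ)/def2-SVP as the reference, B3LYP/6-31G(d)//B3LYP-D3(BJ)/def2-SVP gives a barrier, counted from the separated molecules, that is 8.2 kcal/mol higher, in electronic energy in the gas phase.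

The last single point changes both the functional and the basis set. Here the climb comes to a barrier of 10.6 kcal/mol in electronic energy above the separated molecules at M06-2X/def2-TZVP//B3LYP-D3(BJ)/def2-SVP in the gas phase. The whole step stands at a -54.5 kcal/mol reaction energy in electronic energy between the separate, relaxed molecules of the two sides at M06-2X/def2-TZVP//B3LYP-D3(BJ)/def2-SVP in the gas phase. Last comes the gap for this pairing: with B3LYP-D3(BJ)/def2-SVP as the reference, M06-2X/def2-TZVP//B3LYP-D3(BJ)/def2-SVP gives a barrier, counted from the separated molecules, that is 7.8 kcal/mol higher, in electronic energy in the gas phase.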